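`C[C:4]1=[CH:8][CH:6]=[CH:3]C1.O=C[C:1](Br)=[CH2:7]`

Two bonds have to be made: C4-C1 forms and C3-C7 forms. No bond is broken outright. Within the five-membered ring of `C[C:4]1=[CH:8][CH:6]=[CH:3]C1` C4-C8 drops to a single bond and C6-C3 drops to a single bond, while C8-C6 between them rises to a double bond. In `O=C[C:1](Br)=[CH2:7]` C1-C7 drops to a single bond.

Which groups stand on the atoms that join? C4 bears the methyl group. C1 bears both the bromine atom and the aldehyde group. C3 carries one hydrogen, and C7 is a plain methylene end. The product `C[C@:4]12C[C@H:3]([CH:6]=[CH:8]1)[CH2:7][C@@:1]2(Br)C=O` is bicyclic, with the methyl-bearing C4 bonded directly to the bromine-bearing C1.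

What shape does the saddle point have? The reacting atoms C1, C7, C3, C6, C8 and C4 form a ring of six atoms there. The arrangement is exo, and the aldehyde partner is s-cis.

How high is the barrier, and what does the whole step release? A convention comes before any answer: unless something else is named, an energy here is an electronic energy at B3LYP-D3(BJ)/def2-SVP in the gas phase, and a barrier is counted from the separated molecules. The optimised structures of the saddle point and of the minima yield a 1.0 kcal/mol barrier in electronic energy above the separated molecules at B3LYP-D3(BJ)/def2-SVP in the gas phase. For the step as a whole the same structures yield a -28.8 kcal/mol reaction energy in electronic energy between the separate, relaxed molecules of the two sides at B3LYP-D3(BJ)/def2-SVP in the gas phase.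

What does the parent level without the added term give on these structures? The single points come to a 12.1 kcal/mol barrier in electronic energy above the separated molecules at B3LYP/def2-SVP//B3LYP-D3(BJ)/def2-SVP in the gas phase. Against the geometry's own level, going from B3LYP-D3(BJ)/def2-SVP to B3LYP/def2-SVP//B3LYP-D3(BJ)/def2-SVP, in electronic energy in the gas phase, raises the barrier, counted from the separated molecules, by 11.0 kcal/mol. The matching value for the whole step is a -17.2 kcal/mol reaction energy in electronic energy between the separate, relaxed molecules of the two sides at B3LYP/def2-SVP//B3LYP-D3(BJ)/def2-SVP in the gas phase.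

Next comes a level with another name and another basis set. Here the calculation finds a 4.5 kcal/mol barrier in electronic energy above the separated molecules at M06-2X/6-31G(d)//B3LYP-D3(BJ)/def2-SVP in the gas phase. As for the shift, going from B3LYP-D3(BJ)/def2-SVP to M06-2X/6-31G(d)//B3LYP-D3(BJ)/def2-SVP, in electronic energy in the gas phase, raises the barrier, counted from the separated molecules, by 3.5 kcal/mol. Beside it stands a -34.6 kcal/mol reaction energy in electronic energy between the separate, relaxed molecules of the two sides at M06-2X/6-31G(d)//B3LYP-D3(BJ)/def2-SVP in the gas phase.

Two levels of one family remain. What does the one with the geometry's own basis set give? Its result is a 5.5 kcal/mol barrier in electronic energy above the separated molecules at ωB97X-D/def2-SVP//B3LYP-D3(BJ)/def2-SVP in the gas phase, and going from B3LYP-D3(BJ)/def2-SVP to ωB97X-D/def2-SVP//B3LYP-D3(BJ)/def2-SVP, in electronic energy in the gas phase, raises the barrier, counted from the separated molecules, by 4.4 kcal/mol. With it goes a -34.9 kcal/mol reaction energy in electronic energy between the separate, relaxed molecules of the two sides at ωB97X-D/def2-SVP//B3LYP-D3(BJ)/def2-SVP in the gas phase.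

And the other member of the family? For the whole step it has a -31.6 kcal/mol reaction energy in electronic energy between the separate, relaxed molecules of the two sides at ωB97M-V/def2-TZVP//B3LYP-D3(BJ)/def2-SVP in the gas phase. The saddle point stands at a 9.0 kcal/mol barrier in electronic energy above the separated molecules at ωB97M-V/def2-TZVP//B3LYP-D3(BJ)/def2-SVP in the gas phase. Set against the starting value, going from B3LYP-D3(BJ)/def2-SVP to ωB97M-V/def2-TZVP//B3LYP-D3(BJ)/def2-SVP, in electronic energy in the gas phase, raises the barrier, counted from the separated molecules, by 8.0 kcal/mol.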